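I start with the drawn structures. One partner is `[CH:6]#[N+:2][CH2-:5]`: a chain of three atoms, with N2 in the middle carrying the formal positive charge, C5 as the methylene end with the formal negative charge, and C6 as the other end with a single hydrogen. The other partner is `CO/[CH:9]=[CH:3]/C=O`. Its reacting atoms are C9 and C3, joined by a double bond. C9 bears the methoxy group. C3 bears the aldehyde group. The two groups sit trans across that double bond as drawn.

Now the product, `CO[C@@H:9]1[CH2:5][N:2]=[CH:6][C@H:3]1C=O`. I trace its ring: C9, C5, N2, C6, C3, and back to C9. That is a ring of five atoms as drawn. So two new bonds are needed. C6-C3 forms. C5-C9 forms. C3-C9 drops to a single bond, and N2-C6 drops from a triple to a double bond. The methoxy group stays on C9 and the aldehyde group stays on C3, on neighbouring ring carbons.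

The saddle point was located with the aldehyde's carbonyl group s-cis to the reacting C3-C9 double bond. I fix the conventions before any energy: the level is B3LYP-D3(BJ)/def2-SVP in the gas phase and the energies are given in electronic energy, unless something else is named; a barrier is counted from the separated molecules. The geometries of the saddle point and of the minima on both sides come from that level, and every other level is a single point on them.

What is open? How high is the barrier at the geometry's own level? What does each of the other five levels do to it?

I take the shifts one level at a time, going by name. I begin with the same basis family of names around the hybrid without its correction term: going from B3LYP-D3(BJ)/def2-SVP to B3LYP/6-31G(d)//B3LYP-D3(BJ)/def2-SVP, in electronic energy in the gas phase, raises the barrier, counted from the separated molecules, by 5.2 kcal/mol. Next, with the correction term back in, going from B3LYP-D3(BJ)/def2-SVP to B3LYP-D3(BJ)/6-31G(d)//B3LYP-D3(BJ)/def2-SVP, in electronic energy in the gas phase, lowers the barrier, counted from the separated molecules, by 1.5 kcal/mol. Then the third level on that basis set: going from B3LYP-D3(BJ)/def2-SVP to M06-2X/6-31G(d)//B3LYP-D3(BJ)/def2-SVP, in electronic energy in the gas phase, moves the barrier, counted from the separated molecules, by 0.0 kcal/mol, which counts as about the same. Two levels are left. For the one, going from B3LYP-D3(BJ)/def2-SVP to ωB97X-D/6-311+G(d,p)//B3LYP-D3(BJ)/def2-SVP, in electronic energy in the gas phase, raises the barrier, counted from the separated molecules, by 3.1 kcal/mol. For the other, going from B3LYP-D3(BJ)/def2-SVP to ωB97X-D/def2-TZVP//B3LYP-D3(BJ)/def2-SVP, in electronic energy in the gas phase, raises the barrier, counted from the separated molecules, by 4.6 kcal/mol.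

Now the barriers themselves, in the same order. I write them in one line: on the geometries optimised at B3LYP-D3(BJ)/def2-SVP, the saddle point's and those of the minima on both sides, the barrier in electronic energy above the separated molecules in the gas phase comes to 5.6 kcal/mol at B3LYP-D3(BJ)/def2-SVP, 10.8 kcal/mol at B3LYP/6-31G(d), 4.2 kcal/mol at B3LYP-D3(BJ)/6-31G(d), 5.7 kcal/mol at M06-2X/6-31G(d), 8.7 kcal/mol at ωB97X-D/6-311+G(d,p) and 10.2 kcal/mol at ωB97X-D/def2-TZVP.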